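At the reactant end of the path, before any bond has started to change, the molecule is `O=[c:6]1[o:7][n:3][c:8](-[c:2]2cccc(Cc3ccccc3)c2)[o:5]1`, and the step that starts from it is drawn as `O=[c:6]1[o:7][n:3][c:8](-[c:2]2cccc(Cc3ccccc3)c2)[o:5]1>>O=[C:6]=[O:7].c1ccc(Cc2ccc[c:2]([N:3]=[C:8]=[O:5])c2)cc1`. The step drawn here, read from left to right, is a loss of carbon dioxide from a dioxazolone to an isocyanate (the Lossen type).

The reactant holds a five-membered ring of C6, O7, N3, C8 and O5. C6 is the carbonyl carbon of this ring: it bears an exocyclic oxygen that carries no label, and it is singly bonded to the ring oxygens O7 and O5. O7 is joined to the ring nitrogen N3, N3 is doubly bonded to C8, and C8 closes the ring through O5. Beyond the ring, C8 carries one substituent, an aryl group attached through C2. N3 carries no substituent, and the two ring oxygens carry none. C2 is a carbon of a benzene ring. The two positions next to C2 bear hydrogen, and one of the two positions meta to C2 bears a benzyl group, a methylene link to an unsubstituted phenyl ring. The reactant bears no formal charge.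

Reading across the arrow, the aryl carbon C2 changes partner: C2-C8 breaks and C2-N3 forms, which moves the aryl group from carbon to nitrogen. In the same step N3-O7 breaks and C6-O5 breaks, and these two breaks open the five-membered ring at two places, leaving two fragments. One fragment holds C6, O7 and the unlabelled oxygen. C6 keeps that oxygen, and O7-C6 rises to a double bond, which gives carbon dioxide, `O=C=O`. The other fragment holds N3, C8, O5 and the aryl group. C8-O5 rises to a double bond, which gives the isocyanate `[O:5]=[C:8]=[N:3][c:2]1cccc(Cc2ccccc2)c1`, where N3 is bound to C2 and to C8. The benzyl group stays at its meta position on the benzene ring. In all, three bonds break, one bond forms, and two others rise to double bonds.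

Energies are electronic, at B3LYP-D3(BJ)/def2-SVP in the gas phase, counted from the minimum at the reactant end of the path; how far a bond has come means the share made of its change in Wiberg bond order between the path's two ends. The barrier comes to 42.0 kcal/mol, the reaction energy to -47.6 kcal/mol. The saddle point has C2-N3 at 2.14 Å (bond order 0.18), C2-C8 at 1.53 Å (bond order 0.85), N3-O7 at 1.95 Å (bond order 0.34) and C6-O5 at 2.08 Å (bond order 0.22). On the mean the four forming and breaking bonds have come 45% of their way at the saddle point; the 65 steps of its class computed alike show a median of 45%, eight of ten between 44% and 46%: this step lies at that median. Of these steps the half with a reaction energy of -46.0 kcal/mol or under has its saddle points at a median of 45%, the other half at 46%: within a point of each other: in this class the two halves do not part; this step is of the more downhill half. Three classes computed alike, in the order of their median reaction energies, each with that median and with the median of how far the bonds have come at its saddle points: this step's own class, 65 steps: -46.0 kcal/mol, 45%; 97 steps of the kind a transfer of two hydrogens from an amine borane to a carbonyl group: -15.3 kcal/mol, 38%; 409 steps of the kind a retro-hetero-Diels-Alder loss of carbon dioxide from a 3,6-dihydro-2-pyranone to a diene: -0.4 kcal/mol, 53%. Within one point of the median of this step's class: there lie eight of ten or more of its steps, and so much a next step of the class has to allow for.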